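On the left of `FC(F)(F)[C:9]#[CH:3].C1CO[BH:4]O1>>FC(F)(F)/[CH:9]=[CH:3]/[B:4]1OCCO1`, the alkyne carbon C9 carries a trifluoromethyl group, the alkyne carbon C3 carries one hydrogen, and B4 carries H4 and two ring oxygens. The step drawn here, read from left to right, is a hydroboration of an alkyne by a free monomeric borane, boron and hydrogen adding to one side over four centres. The alkyne `[CH:3]#[C:9]C(F)(F)F` is a chain of three carbons with its C3-C9 triple bond at the terminal end, and all three fluorines stand on the carbon attached to C9. The borane `[BH:4]1OCCO1` is a five-membered ring of B4, two oxygens and two methylene carbons, with both oxygens bonded to B4. Two bonds form and one breaks: C3-B4 forms at the terminal alkyne carbon, C9-H4 forms at the carbon that bears the trifluoromethyl group, and B4-H4 breaks. In the product `FC(F)(F)/[CH:9]=[CH:3]/[B:4]1OCCO1`, C3-C9 is a double bond, with the boron-bearing ring and the trifluoromethyl group trans across it; C3 now bears B4 and one hydrogen, C9 bears the former H4 and the trifluoromethyl group, and B4 bears C3 and the two ring oxygens. Counted from the separated molecules: electronic energies, gas phase, geometries from B3LYP-D3(BJ)/def2-SVP throughout. Between M06-2X/def2-TZVP and ωB97M-V/def2-TZVP this step's barrier moves by -0.3 kcal/mol: from 36.6 kcal/mol to 36.3 kcal/mol. In its class, 67 steps computed alike, the same change comes to -0.5 kcal/mol in the median and to between -1.3 kcal/mol and -0.2 kcal/mol in eight of ten: this step lies inside that span. The class's median move is small, -0.5 kcal/mol, so it is the allowance that counts; what carries over to a next step computed alike is the barrier at M06-2X/def2-TZVP plus the class's median, with an allowance of 0.8 kcal/mol, as an estimate of the barrier at ωB97M-V/def2-TZVP: of the steps counted, eight of ten or more bear that out. If nothing is added, this step's barrier at M06-2X/def2-TZVP is 0.3 kcal/mol off the one at ωB97M-V/def2-TZVP; adding the median gives 36.1 kcal/mol and leaves 0.2 kcal/mol: within the allowance. This step is not among the 67 steps counted.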